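Student: How close can someone come to the transition state of this cycloaddition from the drawn structures alone, and how high does the barrier come out?

Let us start with what the forecaster had in hand. It saw the two reactants and the product as drawn, it was told which bonds change, and it knew the method and the medium in which the answer was wanted. It saw no energy, no length and no bond order from the calculation.

The whole reaction is `[CH:8]#[N+:7][O-:3].CC(=O)O[C:9]1=[CH:1]CCCC1>>CC(=O)O[C@@:9]12CCCC[C@@H:1]1[CH:8]=[N:7][O:3]2`. To fix the names, partner A is `[CH:8]#[N+:7][O-:3]`, which bears O3, N7 and C8, and partner B is `CC(=O)O[C:9]1=[CH:1]CCCC1`, which bears C1 and C9. As drawn, O3 carries a formal negative charge and N7 a formal positive one. C9 carries the acetoxy group and sits in the six-membered carbocycle, and C1 is its neighbour across the double bond, bearing one hydrogen. Two bonds form: C8-C1 is a new bond between two carbons, and O3-C9 is a new bond between oxygen and carbon. With them a five-membered heterocycle is made, sharing C1 and C9 with the carbocycle.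

Now the reasoning from the structures. The forecaster reasoned that the ester oxygen on C9 pushes electron density through the double bond onto C1, so that C1 should be the nucleophilic end of the alkene. It thought of C8 as the electrophilic end of the other molecule, and it expected the strongest interaction at the saddle point to lie between these two carbons. The forecaster argued that C9 has no hydrogen and carries both the ring and the acetoxy group, so the oxygen end would be kept at a greater distance. It also expected positive charge growing on C9 to be stabilised by the neighbouring ester oxygen, so that this end would need less bonding to reach the saddle point. From all this the carbon-carbon distance should come out the shorter of the two. The forecaster assumed that the ring formation releases a great deal of energy, so the transition state would lie early, with both new bonds still long. For the barrier, the forecaster thought that the alkene's substituent should bring the frontier orbitals closer, that the trisubstituted ring alkene would add some cost, and that counting from a bound complex would add a little again.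

Turn to the optimised saddle point, where the reacting atoms make a ring of five atoms. For the carbon-carbon contact it has a C8-C1 distance of 2.15 Å at the transition state. The forecast of 2.15 Å for C8-C1 came out exactly right, which counts as a hit. At the oxygen end the same structure has an O3-C9 distance of 2.43 Å. On that second contact, the forecast of 2.45 Å for O3-C9 came out 0.02 Å too long, which counts as a hit. For scale, the finished ring shows a C8-C1 distance of 1.50 Å at the product end of the path and an O3-C9 distance of 1.42 Å.

How far have the bonds come? A word on the measure is needed: the bond orders are of Wiberg's kind, in the IAO basis and the charges are IAO charges, at B3LYP-D3(BJ)/def2-SVP. By it, C8-C1 has covered 33% of the way to its product bond order at the transition state, and O3-C9 has covered 18% of the way to its product bond order. For the pair as a whole, the two forming bonds have made 26% of their change in bond order on average. As to where the saddle point lies on the path, the blind forecast that the transition state would be early holds: the transition state is early.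

What remains is the energy, and the convention comes with it: the level is ωB97M-V/def2-TZVP//B3LYP-D3(BJ)/def2-SVP in the gas phase and the energies are given in electronic energy, unless something else is named; a barrier is counted from the complex of the two partners. One way to take the climb apart starts from the separated molecules: the 21.0 kcal/mol of electronic energy to distort partner A, the 7.4 kcal/mol of electronic energy to distort partner B and the electronic interaction energy of -17.0 kcal/mol between them add up to the barrier of 11.4 kcal/mol in electronic energy above the separated molecules at B3LYP-D3(BJ)/def2-SVP in the gas phase. The end of the path is marked by a reaction energy in electronic energy between the minima at the two ends of the path at ωB97M-V/def2-TZVP//B3LYP-D3(BJ)/def2-SVP in the gas phase that comes to -47.0 kcal/mol. Your question about the height is answered by a 20.9 kcal/mol barrier in electronic energy above the complex of the two partners at ωB97M-V/def2-TZVP//B3LYP-D3(BJ)/def2-SVP in the gas phase. Against that figure, the blind forecast of 14.0 kcal/mol for the barrier in electronic energy above the complex of the two partners at ωB97M-V/def2-TZVP//B3LYP-D3(BJ)/def2-SVP in the gas phase came out 6.9 kcal/mol too low.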